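Which bonds change in this step, and what does the step come to?

Take the drawing as it stands: `COC(=O)[N-:1]/[N+:3](C)=[N:8]/C.O=[N+]([O-])[CH:4]=[CH2:7]>>COC(=O)[N:1]1[N:3](C)[N:8](C)[CH2:7][C@@H:4]1[N+](=O)[O-]`. The first molecule is an open chain of three nitrogens. Its end atom N1 bears the methoxycarbonyl group and a formal negative charge, its middle atom N3 bears a methyl group and a formal positive charge, and its other end atom N8 bears a methyl group. The second molecule is an alkene with two carbons: C4 bears the nitro group, and C7 is an unsubstituted methylene end.

As drawn, from left to right, this step is a 1,3-dipolar cycloaddition of an azimine to an alkene.

The product side holds one molecule, a five-membered ring that runs N1, N3, N8, C7, C4. Two bonds are new. N1-C4 forms, joining the nitrogen with the methoxycarbonyl group to the carbon with the nitro group. N8-C7 forms, joining the methyl-bearing end nitrogen to the methylene end. The double bond N8-N3 drops to a single bond, and the double bond C7-C4 drops to a single bond. Neither N1 nor N3 carries a formal charge on the product side. C4 is a stereocentre there, drawn with one configuration.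

Energies, geometries and harmonic frequencies alike come from B3LYP-D3(BJ)/def2-SVP, gas phase; both reaction energies are taken between the separate, relaxed molecules of the two sides, the reactant side's energy being taken off the product side's; in this class two molecules become one; each species counts as an ideal gas at 1 atm, 298.15 K. This step has an electronic reaction energy of -50.3 kcal/mol; in free energy it stands at -32.1 kcal/mol: a correction of +18.2 kcal/mol. The entropy term alone comes to +14.6 kcal/mol: the product is one molecule where two moved and turned freely, and that motion is now vibration; zero-point energy and thermal enthalpy make up the other +3.6 kcal/mol of the correction. Class aside, over 22,021 computed steps in which two molecules become one, none larger than 28 non-hydrogen atoms, around a median of +18.1 kcal/mol, four in five of the corrections lie from +16.1 kcal/mol to +19.7 kcal/mol; so a step of no known class is estimated by its electronic reaction energy plus 18.1 kcal/mol, with 2.0 kcal/mol as the margin. That margin comes from the classes counted, most of them cycloadditions, and does not hold for every class: many steps that join two molecules add only about 15 kcal/mol. Narrowed to this class (232 counted steps) the median correction is +19.0 kcal/mol and four in five fall between +17.4 kcal/mol and +19.8 kcal/mol; this step lies inside that range. The finer rule puts the reaction energy in free energy of a further step of the class at its electronic reaction energy plus 19.0 kcal/mol, margin 1.6 kcal/mol, as far as that range reaches from the median; the margins told here describe the correction's spread, not the reaction energy's accuracy. On this step, by the count of molecules alone, -50.3 kcal/mol plus 18.1 kcal/mol gives -32.2 kcal/mol, 0.1 kcal/mol from the computed -32.1 kcal/mol: inside the count's margin of 2.0 kcal/mol. By the class's median, -50.3 kcal/mol plus 19.0 kcal/mol, the estimate for this step is -31.3 kcal/mol: a gap of 0.8 kcal/mol to the computed -32.1 kcal/mol, inside the class's margin of 1.6 kcal/mol; of the two the rule by the count of molecules lands nearer.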